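`[CH:4]#[N+:3][NH-:5].COC(OC)[CH:6]=[C:9](C)C>>COC(OC)[C@H:6]1[CH:4]=[N:3][NH:5][C:9]1(C)C`

`[CH:4]#[N+:3][NH-:5].C[C:9](C)=[CH:6]C1CCCC1>>C[C:9]1(C)[NH:5][N:3]=[CH:4][C@@H:6]1C1CCCC1`

Read from left to right, both reactions drawn here are of one class: each is a 1,3-dipolar cycloaddition of a nitrile imine to an alkene.

The single change between the two structures is the group on C6. In the dimethoxymethyl member it is a carbon bearing two methoxy groups and one hydrogen; in the cyclopentyl member it is a saturated ring of five carbons, joined through one ring carbon. Note for later: the three-atom partner is identical in both, a chain C4-N3-N5 with one hydrogen on C4, a formal positive charge on N3, and a formal negative charge and one hydrogen on N5. In each alkene, C6-C9 is the double bond. C6 carries one hydrogen besides the varied group, and C9 carries two methyl groups. Two bonds form in both reactions: C4-C6 and N5-C9. No bond is drawn as breaking outright. C6-C9 drops to a single bond, and C4-N3, drawn triple in the reactant, is drawn double in the product. The varied group therefore sits directly on a reacting atom, C6, which gains a bond. Each product is a five-membered ring of C4, N3, N5, C9 and C6, with the substituents of the reactants still in place.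

The two barriers have the same kind of zero: the separated molecules; no structure is optimised anew in the solvent model: the geometries are the gas-phase ones; a gap is called only where it is larger than 1.0 kcal/mol; all barriers here are electronic energies from one level, B3LYP-D3(BJ)/def2-SVP.

The barriers in the gas phase are 4.2 kcal/mol for the dimethoxymethyl member and 6.7 kcal/mol for the cyclopentyl member, a gap of 2.5 kcal/mol with the dimethoxymethyl member as the lower.

The dimethoxymethyl member comes to a barrier of 7.1 kcal/mol in a conductor-like polarizable continuum model of acetonitrile, the cyclopentyl member to one of 9.5 kcal/mol: the dimethoxymethyl member has the lower barrier, by 2.4 kcal/mol.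

The barriers move by +2.9 kcal/mol for the dimethoxymethyl member and by +2.8 kcal/mol for the cyclopentyl member between the gas phase and the conductor-like model of acetonitrile; taken as the cyclopentyl member's barrier less the dimethoxymethyl member's, the gap is +2.5 kcal/mol in the gas phase and +2.4 kcal/mol in the conductor-like model of acetonitrile, a move of 0.1 kcal/mol.

Over 51 counted pairs, made of 66 reactions of this class, by size, the median move is 2.4 kcal/mol for a barrier and 0.5 kcal/mol for a gap, and eight gaps of ten move by 1.0 kcal/mol or less; taken over the 34 pairs whose gap is called in the gas phase: the same order in the conductor-like model of acetonitrile in 31, the other order in none, too close to call in 3; this pair is among those counted.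

If a further pair of this class is in question, the gap in the gas phase carries over to the conductor-like model of acetonitrile as it is, within 1.0 kcal/mol in eight cases of ten; a barrier by itself moves by 2.4 kcal/mol in the median, at least twice as far as a gap (0.5 kcal/mol); these numbers are on the change of medium alone, not on how true the continuum model is.

This pair's own move of the gap, 0.1 kcal/mol, lies within the 1.0 kcal/mol that covers eight cases of ten; the order of the two holds, with the dimethoxymethyl member the lower in the gas phase as in the conductor-like model of acetonitrile.

How often such an estimate holds was counted on some computed cases of the class; for further cases it may hold less often.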